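The bonds to be made in `C1CC1[N+:1](=[CH2:3])[O-:8].COC[N:6]=[CH2:4]>>COC[N:6]1[O:8][N:1](C2CC2)[CH2:3][CH2:4]1` are C3-C4, between the two methylene carbons, and O8-N6, between the oxygen of one partner and the imine nitrogen of the other. As drawn, from left to right, this step is a 1,3-dipolar cycloaddition of a nitrone to an imine. This way round is one of two ways in which these two partners could add; calculation alone does not settle which way such partners take in an experiment. On the left stands the nitrone `[CH2:3]=[N+:1]([O-:8])C1CC1`: N1 carries the formal positive charge and a cyclopropyl group, is double-bonded to the methylene carbon C3, and is singly bonded to O8, which carries the formal negative charge. Its partner is the imine `[CH2:4]=[N:6]COC`, in which the methylene carbon C4 is double-bonded to N6, and N6 carries a methoxymethyl group. C3-N1 drops to a single bond, and C4-N6 drops to a single bond. The product `COC[N:6]1[CH2:4][CH2:3][N:1](C2CC2)[O:8]1` holds a new five-membered ring of N1, C3, C4, N6 and O8, with no formal charges: N1 now bears O8, C3 and the cyclopropyl group, and N6 bears O8, C4 and the methoxymethyl group. The saddle point has the exo shape. Both barriers count from the separated molecules, at B3LYP-D3(BJ)/def2-SVP in the gas phase, with geometries and harmonic frequencies of that level; in this class two molecules meet at the saddle point. The zero-point energy is the vibrational energy left at absolute zero; the saddle point's share less the starting point's is added to the electronic barrier. A barrier of 14.0 kcal/mol with zero-point energy stands beside this step's electronic barrier of 12.1 kcal/mol: the correction is +1.9 kcal/mol. The corrections of 65 counted steps of the class have a median of +2.0 kcal/mol; four fifths lie from +1.6 kcal/mol to +2.2 kcal/mol; the step told here lies inside that range. The rule to carry over: electronic barrier plus 2.0 kcal/mol gives the barrier with zero-point energy, within 0.4 kcal/mol for at least four in five counted steps. Tried on this step: 12.1 kcal/mol and 2.0 kcal/mol add up to 14.1 kcal/mol; the calculation gives 14.0 kcal/mol: 0.1 kcal/mol off, inside the margin.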